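Which bonds have to be made and broken, by their atom labels, in `COC[C@H:3]1[CH:9]=[CH:7][CH2:1][N:8]=[N:6]1>>COC/[CH:3]=[CH:9]/[CH:7]=[CH2:1].[N:8]#[N:6]`?

The step drawn here, read from left to right, is a retro-Diels-Alder loss of dinitrogen from a 3,6-dihydropyridazine to a diene.

C3-N6 and C1-N8 break, and neither is present on the product side. C3-C9 rises to a double bond, and C7-C1 rises to a double bond. C9-C7 drops to a single bond, and N8-N6 rises to a triple bond.

What is each molecule? The reactant is a six-membered ring of four carbons and two neighbouring nitrogens, with one carbon-carbon double bond and one nitrogen-nitrogen double bond. The product side holds two separate molecules: an open-chain diene with a methoxymethyl group at one end, and dinitrogen.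

What sits at the reacting atoms? C3 is the stereocentre of the ring and carries a hydrogen and the methoxymethyl group. In the diene, that group stays on C3. C1 is a methylene carbon in the ring and the methylene end of the diene. N6 and N8 carry no substituent.

The geometries come from B3LYP-D3(BJ)/def2-SVP and stay the same at both levels; all energies are electronic energies in the gas phase; reaction energies are differences between the separate, relaxed molecules of the two sides.

At B3LYP-D3(BJ)/def2-SVP this step's reaction energy is -31.6 kcal/mol; at B3LYP-D3(BJ)/def2-TZVP it is -38.4 kcal/mol: the reaction energy shifts by -6.8 kcal/mol.

In this class, with 345 steps counted, the median shift is -6.1 kcal/mol, with eight of ten between -6.6 kcal/mol and -5.5 kcal/mol; among those counted, this step lies under that span.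

On a further step of the class, the class's rule gives its reaction energy at B3LYP-D3(BJ)/def2-TZVP as the one at B3LYP-D3(BJ)/def2-SVP less 6.1 kcal/mol; the margin is 0.6 kcal/mol, as far as that span reaches from the median; that margin is on the change of level alone.

This step by the rule: -31.6 kcal/mol less 6.1 kcal/mol comes to -37.7 kcal/mol, where B3LYP-D3(BJ)/def2-TZVP gives -38.4 kcal/mol; the difference, 0.7 kcal/mol, is outside the margin.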